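A: Here is the molecule: `[CH2:1]1[N:7]([C:4](=[O:2])[c:3]2[cH:6]ccnc2NCc2ccncc2)[C@@H:5](c2c(C1)cc(c(c2)OC)OC)c1ccco1`. Start at the methoxy groups on the benzene ring. That ring is fused to a saturated ring holding N7. On one side of N7 sits C5, which is bonded to the benzene ring and carries the furan. On the other side sits the methylene C1, joined through a further methylene to the benzene ring. N7 is also bonded to the carbonyl carbon C4, which bears O2 and C3 of a pyridine ring. Beside C3, that ring carries an amino group leading through a methylene to a second pyridine.

B: And the moving part?

A: C4-N7, the link between the carbonyl and the ring. The motion is a rotation around the carbon-nitrogen bond of a tertiary amide. In the starting form C1 stands on the side of O2, and in the final form C5 does.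

B: Where do the figures come from?

A: The neural network potential OrbMol v2 yielded the energies and structures.

B: A forecast came first. The forecaster saw the drawing, the kind of step and a note on the starting form, and no number.

A: The forecaster reasoned that C4-N7 joined a carbonyl to a ring nitrogen carrying a pair of carbons, giving it real partial double-bond character, which was lost at the saddle point when the nitrogen lone pair turned perpendicular to the carbonyl system. It judged that the pyridine ring on the acyl carbon competed for the carbonyl and that crowding at C5, with its furan, destabilised the planar amide, both lowering the barrier below that of a plain dialkyl amide. Working the other way, it saw the ortho amino hydrogen reaching O2, holding the ring roughly coplanar with the carbonyl and rewarding the polarised amide form, and it thought this contact weakened at the saddle point as the carbonyl grew less basic, which raised the barrier a little. It reasoned that the gas phase, with nothing around the molecule to favour the polar planar form, trimmed the barrier a little. For the end against the start, it placed the crowded C5 beside the aryl group at the start, and the slim methylene C1 there at the end with the branched C5 beside the small oxygen O2, and it judged the end slightly more stable. It kept that gap small, reasoning that the axial furan already relieved much of the strain. At the saddle point it took the axis to be nearly a single bond, lengthened accordingly.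

B: Now the calculation.

A: Barriers start from the starting form, as gas-phase electronic energy. The step has a barrier of 14.3 kcal/mol. The barrier belongs to a single starting conformer. The step ends 1.5 kcal/mol above its start, leaving 12.8 kcal/mol for the reverse step.

B: And the verdicts on energy?

A: On the barrier the forecaster offered 15.0 kcal/mol, which is 0.7 kcal/mol too high. For the end minus the start the guess was -0.7 kcal/mol, 2.2 kcal/mol too low.

B: What stands behind those energies?

A: OrbMol v2 approximates ωB97M-V in def2-TZVPD.

B: And the geometry?

A: In the starting form C4-N7 is 1.37 Å, at the top of the barrier 1.43 Å, in the final form 1.36 Å. On the axis at the saddle point the forecaster gave 1.45 Å, which is 0.02 Å too long. In the starting form the angle sum at N7 is 355°, at the top of the barrier about 340°, in the final form 359°. In the starting form the dihedral angle O2-C4-N7-C5 is about 150°, at the top of the barrier 57°, in the final form about 0°. The dihedral angle O2-C4-N7-C1 moves from about -5° through -73° at the top of the barrier to about -165°. At the top of the barrier both groups on N7 lean toward O2, one on each face of the carbonyl plane.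

B: Does anything else move?

A: A turn about C4-C3 comes with the motion. The tilt about C4-C3, counted from flat, goes from about 45° in the starting form to about 5° at the top of the barrier and to about 50° in the final form. The forecaster had the pyridine ring roughly coplanar with the carbonyl, but in the starting and final forms it is more tilted than that. C4-C3 is 1.47 Å at the top of the barrier, against 1.49 Å in the starting form and 1.50 Å in the final form.

B: And the other route for the bond?

A: Just one of the two paths over the top was calculated.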